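`c1ccc(O[C:6](/[CH:5]=[CH:7]\[CH:8]=[CH2:4])=[CH2:3])cc1>>c1ccc(O[C:6]2=[CH:5][CH:7]=[CH:8][CH2:4][CH2:3]2)cc1`

`CCC(=O)[C:6](/[CH:5]=[CH:7]\[CH:8]=[CH2:4])=[CH2:3]>>CCC(=O)[C:6]1=[CH:5][CH:7]=[CH:8][CH2:4][CH2:3]1`

The two reactions drawn here belong to one class: read from left to right, each is a 6 pi electrocyclic ring closure.

What stays the same in both reactions is the reacting chain of six carbon atoms, running C3, C6, C5, C7, C8, C4, with three double bonds in alternation along it. In the phenoxy member and in the propanoyl member alike, the chain ends C3 and C4 are methylene carbons, and C4-C3 forms as the one new bond. No bond breaks outright. C6-C3, C7-C5 and C4-C8 each drops to a single bond, while C5-C6 and C8-C7 each rises to a double bond.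

The one group that differs stands on C6. In the phenoxy member it is a phenoxy group, joined to C6 through its oxygen atom, which carries a benzene ring. In the propanoyl member it is a propanoyl group, joined to C6 through its carbonyl carbon, which also bears an ethyl group. C6 is bonded to C3, so the group stands next to an atom that gains a bond; C6 itself gains and loses none.

Each product is a cyclohexadiene: a six-membered carbon ring with two adjacent double bonds in conjugation, two neighbouring methylene groups, and the phenoxy or propanoyl group on a ring carbon of the diene.

One set of geometries, from the gas phase, serves both media; either member's barrier starts from the reactant at its lowest located minimum; two barriers that lie 1.0 kcal/mol or less apart count as too close to call; the numbers compared are electronic energies at B3LYP-D3(BJ)/def2-SVP. In the gas phase the barrier is 26.9 kcal/mol for the phenoxy member and 22.3 kcal/mol for the propanoyl member; the gap is 4.6 kcal/mol, and the lower barrier is the propanoyl member's. In a conductor-like polarizable continuum model of acetonitrile one finds a barrier of 26.7 kcal/mol for the phenoxy member and of 22.0 kcal/mol for the propanoyl member, a gap of 4.7 kcal/mol with the propanoyl member as the lower. The change from the gas phase to the conductor-like model of acetonitrile moves the phenoxy member's barrier by -0.2 kcal/mol and the propanoyl member's by -0.3 kcal/mol; taken as the propanoyl member's barrier less the phenoxy member's, the gap is -4.6 kcal/mol in the gas phase and -4.7 kcal/mol in the conductor-like model of acetonitrile, a move of 0.1 kcal/mol. Taking the counted pairs of the class together, 108 pairs of 88 reactions, 0.2 kcal/mol is the median size of a barrier's move and 0.2 kcal/mol that of a gap's; eight of ten gaps move by 0.5 kcal/mol or less; 74 of the pairs have a gap that is called in the gas phase: in the conductor-like model of acetonitrile the order is kept in 67 of these, turned round in none and too close to call in 7; the count takes in this pair too. As for a further pair of this class, the gap in the gas phase stands for the gap in the conductor-like model of acetonitrile, give or take 0.5 kcal/mol in eight cases of ten; a barrier by itself moves by 0.2 kcal/mol in the median, no further than a gap (0.2 kcal/mol); none of these numbers says how accurate the continuum model is. This pair's gap moves by 0.1 kcal/mol, within the allowance of 0.5 kcal/mol; and the order stands: the lower barrier is the propanoyl member's in the gas phase and in the conductor-like model of acetonitrile.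

How often such an estimate holds was counted on some computed cases of the class; for further cases it may hold less often.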